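`O=[N+]([O-])c1cccc([C:7]([CH:10]=[C:6]=[O:3])=[O:1])c1.C1C[C:4](=[O:8])C1>>O=[N+]([O-])c1cccc([C:7]2=[CH:10][C:6](=[O:3])[O:8][C:4]3(CCC3)[O:1]2)c1`

`C[Si](C)(C)[C:7](=[O:1])[CH:10]=[C:6]=[O:3].C1C[C:4](=[O:8])C1>>C[Si](C)(C)[C:7]1=[CH:10][C:6](=[O:3])[O:8][C:4]2(CCC2)[O:1]1`

The pair shown is made of two reactions of a single class: from left to right as drawn, a [4+2] cycloaddition of an alpha-oxoketene with a carbonyl compound to a 1,3-dioxin-4-one each time.

Both the 3-nitrophenyl member and the trimethylsilyl member take cyclobutanone as one molecule on the left-hand side, with a carbonyl group made up of C4 and O8. The other molecule on that side is in each case an alpha-oxoketene: C7 carries O1 as a carbonyl oxygen and is joined to C10, and C10 is joined to the ketene carbon C6, which carries O3. The right-hand side is one molecule in each member, with a six-membered ring that holds two oxygen atoms and shares one carbon with a four-membered ring. The six-membered ring runs through C7, C10, C6, O8, C4 and O1. Two bonds are new on the right-hand side: O1-C4 and C6-O8. No bond is gone outright: each pair of atoms bonded on the left-hand side is still bonded on the right-hand side. C7-C10 rises to a double bond, whereas O1-C7, C10-C6 and C4-O8 each drop to a single bond.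

The one group that is changed stands on C7, an atom whose bonds change, on both sides of each reaction. In the 3-nitrophenyl member a carbon of the benzene ring is bonded to C7, and the nitro group stands on that ring, further off, at the meta position. In the trimethylsilyl member the silicon atom is bonded directly to C7.

Right-hand side less left-hand side, taken between the separate, relaxed molecules of the two sides: that is either member's reaction energy; the four reaction energies are electronic energies, computed for the gas phase; lower means more negative or less positive, and a lower member is named only where the two differ by more than 1.0 kcal/mol; at neither level is a structure relaxed again: reactants and products stand as optimised at B3LYP-D3(BJ)/def2-SVP.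

At B3LYP-D3(BJ)/def2-SVP the 3-nitrophenyl member shows a reaction energy of -30.1 kcal/mol, the trimethylsilyl member one of -33.9 kcal/mol; the two differ by 3.8 kcal/mol, with the trimethylsilyl member the lower.

Taken at B3LYP-D3(BJ)/def2-TZVP, the reaction energy is -22.9 kcal/mol in the 3-nitrophenyl member's case and -26.4 kcal/mol in the trimethylsilyl member's; the two differ by 3.5 kcal/mol, with the trimethylsilyl member the lower.

The trimethylsilyl member's reaction energy less the 3-nitrophenyl member's equals the energy of an exchange on paper, in which the trimethylsilyl member's reaction runs forwards and the 3-nitrophenyl member's backwards.

The 3-nitrophenyl member's reaction energy shifts by +7.2 kcal/mol between B3LYP-D3(BJ)/def2-SVP and B3LYP-D3(BJ)/def2-TZVP; the trimethylsilyl member's shifts by +7.5 kcal/mol; that takes the difference from -3.8 kcal/mol to -3.5 kcal/mol: a change of 0.3 kcal/mol.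

The count for this class covers 824 pairs built from 468 reactions: by size, reaction energies shift by 7.5 kcal/mol in the median and differences change by 0.5 kcal/mol; eight in ten differences change by no more than 1.0 kcal/mol; of 551 pairs with a lower member at B3LYP-D3(BJ)/def2-SVP, that member is still the lower at B3LYP-D3(BJ)/def2-TZVP in 502, the other one in none, and the call is too close in 49; this pair was itself counted.

Given a further pair from this class, no correction is applied: the difference at B3LYP-D3(BJ)/def2-SVP is taken over at B3LYP-D3(BJ)/def2-TZVP, and eight times out of ten that misses by 1.0 kcal/mol or less; the lower member stays the lower in 502 of 551 pairs that can be ranked; single reaction energies are shifted at least twice as much, 7.5 kcal/mol against 0.5 kcal/mol in the median; agreement between the two settings is counted; the accuracy of either level is a separate matter.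

For this pair the rule is off by 0.3 kcal/mol, a miss within the 1.0 kcal/mol that covers eight pairs in ten; and the trimethylsilyl member keeps the lower reaction energy from B3LYP-D3(BJ)/def2-SVP to B3LYP-D3(BJ)/def2-TZVP.

How often such an estimate holds was counted on some computed cases of the class; for further cases it may hold less often.

On the same geometries the more reliable ωB97M-V/def2-TZVP gives reaction energies of -29.0 kcal/mol for the 3-nitrophenyl member and -33.6 kcal/mol for the trimethylsilyl member.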